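`COC(=O)[N-:8]/[N+:2](C)=[N:7]/C.C[CH:3]=[CH2:6]`

The bonds N7-C3 and N8-C6 have to be made in `COC(=O)[N-:8]/[N+:2](C)=[N:7]/C.C[CH:3]=[CH2:6]>>COC(=O)[N:8]1[N:2](C)[N:7](C)[C@H:3](C)[CH2:6]1`. The step drawn here, read from left to right, is a 1,3-dipolar cycloaddition of an azimine to an alkene. The left side holds two molecules. One is the azimine, an open chain of three nitrogens: N8 carries a formal negative charge and a methoxycarbonyl group, the central N2 carries a formal positive charge and a methyl group, and N7 carries a methyl group and is drawn double-bonded to N2. The other is propene, in which C3 bears a methyl group and one hydrogen, C6 is a methylene end, and a double bond joins the two. On the right stands one molecule, a saturated five-membered ring of three nitrogens and two carbons. The new bond N7-C3 joins the methyl-bearing alkene carbon to a methyl-bearing terminal nitrogen, and the new bond N8-C6 joins the methylene end to the nitrogen with the methoxycarbonyl group. N7-N2 drops to a single bond, and C3-C6 drops to a single bond. No bond breaks as drawn, and the product has no formal charges. C3 is a stereocentre in the product, with the configuration as drawn. By reaction energy is meant the difference between the separate, relaxed molecules of the two sides; the two levels differ in how the energy is computed, not in the structures: the geometries are those of B3LYP-D3(BJ)/def2-SVP; electronic energies in the gas phase are used throughout. From B3LYP-D3(BJ)/def2-SVP to B3LYP-D3(BJ)/def2-TZVP this step's reaction energy goes from -47.3 kcal/mol to -37.9 kcal/mol, a shift of +9.4 kcal/mol. Over 232 counted steps of this class, the shift has a median of +10.0 kcal/mol, eight of ten from +8.5 kcal/mol to +11.5 kcal/mol; this step is among those counted and lies inside that span. As to a further step of the class, the estimate of the reaction energy at B3LYP-D3(BJ)/def2-TZVP is the value at B3LYP-D3(BJ)/def2-SVP plus 10.0 kcal/mol, with a margin of 1.5 kcal/mol, that span's farthest reach from its median; that margin is on the change of level alone. On this step: -47.3 kcal/mol plus 10.0 kcal/mol gives -37.3 kcal/mol; at B3LYP-D3(BJ)/def2-TZVP the calculation gives -37.9 kcal/mol, a gap of 0.6 kcal/mol, inside the margin.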